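`O=[C:6]=[CH:2]Cl.FC[CH:9]=[O:7]>>O=[C:6]1[C@@H:2](Cl)[C@@H:9](CF)[O:7]1`

`O=[C:6]=[CH:2]F.FC[CH:9]=[O:7]>>O=[C:6]1[C@H:2](F)[C@H:9](CF)[O:7]1`

Taken from left to right as drawn, the one reaction is a [2+2] cycloaddition of a ketene with a carbonyl compound to a beta-lactone and so is the other.

Both reactions have the same carbonyl compound on the left-hand side, fluoroacetaldehyde, with its aldehyde carbon C9 doubly bonded to O7 and carrying a fluoromethyl group. Its partner on that side is a ketene, with C2 doubly bonded to C6: chloroketene in the chloro member, fluoroketene in the fluoro member. The right-hand side of each reaction is a single molecule, a beta-lactone, whose ring has four atoms. In both members two bonds form, C2-C9 and C6-O7, and these close the ring. C2-C6 drops to a single bond, and C9-O7 drops to a single bond. The one group that is changed is the halogen on C2: chlorine in the chloro member, fluorine in the fluoro member. On both sides of each reaction it stands directly on C2, an atom whose bonds change.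

At neither level is a structure relaxed again: reactants and products stand as optimised at B3LYP-D3(BJ)/def2-SVP; lower means further towards the negative; at 1.0 kcal/mol or less apart, two reaction energies are too close to call; only the level changes; the reaction energies stay electronic and in the gas phase; both reaction energies are defined alike: the difference between the separate, relaxed molecules of the two sides, with the left-hand side subtracted. The chloro member has a reaction energy of -33.8 kcal/mol at B3LYP/def2-SVP, the fluoro member one of -41.9 kcal/mol: a difference of 8.1 kcal/mol, and the fluoro member lies lower. The chloro member's reaction energy at B3LYP-D3(BJ)/def2-SVP amounts to -38.6 kcal/mol, the fluoro member's to -45.8 kcal/mol; the fluoro member's reaction energy is the lower of the two, by 7.2 kcal/mol. The difference, the fluoro member's reaction energy less the chloro member's, is itself a reaction energy: that of a formal exchange, the fluoro member's reaction run forwards and the chloro member's run backwards. From B3LYP/def2-SVP to B3LYP-D3(BJ)/def2-SVP, -4.8 kcal/mol is the shift of the chloro member's reaction energy and -3.9 kcal/mol that of the fluoro member's; that takes the difference from -8.1 kcal/mol to -7.2 kcal/mol: a change of 0.9 kcal/mol. In this class, where 461 pairs of 357 reactions are counted, a reaction energy shifts by 5.4 kcal/mol in the median, a difference by 0.9 kcal/mol (sizes only); eight in ten differences change by 1.5 kcal/mol at most; ranking is possible at B3LYP/def2-SVP for 396 pairs: at B3LYP-D3(BJ)/def2-SVP the ranking comes out the same in 379, opposite in none, too close to call in 17; this pair is part of that count. For a pair of the class that was not counted, no correction is applied: the difference at B3LYP/def2-SVP is taken over at B3LYP-D3(BJ)/def2-SVP, and eight times out of ten that misses by 1.5 kcal/mol or less; the ranking is kept in 379 of 396 ranked pairs; one reaction energy alone shifts by 5.4 kcal/mol in the median, at least double the 0.9 kcal/mol of a difference; the counts compare one setting with the other and give no verdict on either level. For this pair the rule is off by 0.9 kcal/mol, a miss within the 1.5 kcal/mol that covers eight pairs in ten; and the fluoro member keeps the lower reaction energy from B3LYP/def2-SVP to B3LYP-D3(BJ)/def2-SVP.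

How often such an estimate holds was counted on some computed cases of the class; for further cases it may hold less often.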